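The reactant `COc1ccccc1[C@@H:3]1[CH:9]=[CH:6][CH2:4][N:8]=[N:7]1` is a six-membered ring with two adjacent nitrogens and one ring alkene. C3 carries a hydrogen and an ortho-methoxyphenyl group and is bonded to N7, while C4 is a methylene end bonded to N8. C9 and C6 form the alkene between them.

The step drawn here, read from left to right, is a retro-Diels-Alder loss of dinitrogen from a 3,6-dihydropyridazine to a diene.

As drawn, C3-N7 and C4-N8 break, C3-C9 and C6-C4 rise to double bonds, and C9-C6 drops to a single bond. The two nitrogens leave as dinitrogen.

The forecaster judged the driving force to be strong. It expected the nitrogen-nitrogen triple bond to outweigh what would be lost and a conjugated diene to replace an isolated alkene and azo unit. The forecaster thought that the ring opening should be facile. It expected the aryl group on C3 to lower the barrier somewhat through conjugation.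

Turning to the numbers, energies are given in electronic energy at ωB97M-V/def2-TZVP//B3LYP-D3(BJ)/def2-SVP in the gas phase, unless something else is named, and a barrier is counted from the reactant at its lowest located minimum. The calculation places the saddle point at a barrier of 13.4 kcal/mol in electronic energy above the reactant at its lowest located minimum at ωB97M-V/def2-TZVP//B3LYP-D3(BJ)/def2-SVP in the gas phase. On the height of this saddle point, the blind forecast of 26.0 kcal/mol for the barrier in electronic energy above the reactant at its lowest located minimum at ωB97M-V/def2-TZVP//B3LYP-D3(BJ)/def2-SVP in the gas phase lies 12.6 kcal/mol over the calculated value.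

The overall energy change of the step comes to a reaction energy of -38.8 kcal/mol in electronic energy between the separate, relaxed molecules of the two sides at ωB97M-V/def2-TZVP//B3LYP-D3(BJ)/def2-SVP in the gas phase. The blind forecast of -46.0 kcal/mol for the reaction energy in electronic energy between the separate, relaxed molecules of the two sides at ωB97M-V/def2-TZVP//B3LYP-D3(BJ)/def2-SVP in the gas phase lies 7.2 kcal/mol under the calculated value.

The count of the barrier has a second starting point. From there the computed climb is a barrier of 13.0 kcal/mol in electronic energy above the minimum at the reactant end of the path at ωB97M-V/def2-TZVP//B3LYP-D3(BJ)/def2-SVP in the gas phase.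

Now the level of theory. With the saddle point and the minima on both sides kept as optimised at B3LYP-D3(BJ)/def2-SVP, the barrier in electronic energy above the reactant at its lowest located minimum in the gas phase comes to 8.5 kcal/mol at B3LYP-D3(BJ)/def2-SVP, 7.5 kcal/mol at B3LYP-D3(BJ)/6-31G(d), 12.1 kcal/mol at M06-2X/6-31G(d), 11.9 kcal/mol at M06-2X/def2-TZVP and 13.4 kcal/mol at ωB97M-V/def2-TZVP. Keeping the functional of the geometry, set against B3LYP-D3(BJ)/def2-SVP, B3LYP-D3(BJ)/6-31G(d)//B3LYP-D3(BJ)/def2-SVP moves the barrier, counted from the reactant at its lowest located minimum, by 0.9 kcal/mol, which counts as about the same, both in electronic energy in the gas phase. Changing the functional as well, set against B3LYP-D3(BJ)/def2-SVP, M06-2X/6-31G(d)//B3LYP-D3(BJ)/def2-SVP raises the barrier, counted from the reactant at its lowest located minimum, by 3.7 kcal/mol, both in electronic energy in the gas phase. Moving that functional to the other basis set in the comparison, set against B3LYP-D3(BJ)/def2-SVP, M06-2X/def2-TZVP//B3LYP-D3(BJ)/def2-SVP raises the barrier, counted from the reactant at its lowest located minimum, by 3.4 kcal/mol, both in electronic energy in the gas phase.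

Four further shifts of the barrier come last. Going from the gas phase to a conductor-like polarizable continuum model of acetonitrile at B3LYP-D3(BJ)/def2-SVP, in electronic energy, raises the barrier, counted from the reactant at its lowest located minimum, by 2.0 kcal/mol, and going from the gas phase to the SMD (solvation model based on density) continuum model of acetonitrile at B3LYP-D3(BJ)/def2-SVP, in electronic energy, raises the barrier, counted from the reactant at its lowest located minimum, by 2.8 kcal/mol. The other medium in the comparison brings a further pair of shifts: going from the gas phase to a conductor-like polarizable continuum model of toluene at B3LYP-D3(BJ)/def2-SVP, in electronic energy, raises the barrier, counted from the reactant at its lowest located minimum, by 1.1 kcal/mol, and going from the gas phase to the SMD (solvation model based on density) continuum model of toluene at B3LYP-D3(BJ)/def2-SVP, in electronic energy, raises the barrier, counted from the reactant at its lowest located minimum, by 1.6 kcal/mol.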